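The forecaster thought at first sight of a linear dipole and a carbon-carbon triple bond. The step as drawn is `Clc1ccc([C:7]#[N+:6][S-:9])cc1.c1csc([C:3]#[CH:5])c1>>Clc1ccc(-[c:7]2[n:6][s:9][c:3](-c3cccs3)[cH:5]2)cc1`. As drawn, from left to right, this step is a 1,3-dipolar cycloaddition of a nitrile sulfide to an alkyne. Partner A is `[S-:9][N+:6]#[C:7]c1ccc(Cl)cc1`, which bears N6, C7 and S9, and partner B is `[CH:5]#[C:3]c1cccs1`, which bears C3 and C5. In partner A the chlorophenyl ring is attached to C7, a triple bond joins C7 to N6, N6 carries a positive formal charge and S9 carries a negative one. In partner B a triple bond joins C3, which bears the thiophene ring, to the terminal carbon C5. Two bonds must form, C7-C5 and S9-C3, and they close a five-membered ring of C7, N6, S9, C3 and C5.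

The forecaster judged C7 to be an electrophilic carbon and S9 to be a soft, nucleophilic terminus. It reasoned that the thiophene ring on C3 would polarise the triple bond and that C5 would be the more nucleophilic and open end. The forecaster argued that the chlorophenyl ring would sharpen the electrophilic character of C7, so the carbon-carbon contact should be the tighter of the two. Sulfur was thought to form intrinsically long bonds and to engage late as the softer end. The contact from S9 to C3 should therefore stay open at the saddle point. The forecaster judged the dipole to be high in energy and short-lived. It expected a strongly exothermic ring closure, and it reasoned that the barrier from the complex of the partners should be low. The saddle point should sit early, with both forming bonds still long against their final values.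

The calculation takes up the same questions in turn. The path runs in one stage. The optimised saddle point has a C7-C5 distance of 2.26 Å at the transition state. The forecast of 2.25 Å for C7-C5 came out 0.01 Å too short, which counts as a hit. On the sulfur side the same structure has an S9-C3 distance of 2.89 Å. The forecast of 2.55 Å for S9-C3 came out 0.34 Å too short. The closed ring at the other end of the path has a C7-C5 distance of 1.43 Å at the product end of the path and an S9-C3 distance of 1.74 Å.

Distances lead on to bond orders. For this next question, the charges are IAO charges and the bond orders are of Wiberg's kind, in the IAO basis, at B3LYP-D3(BJ)/def2-SVP. The saddle point carries C7-C5 with a bond order of 0.24 at the transition state and S9-C3 with a bond order of 0.17. The two triple bonds of the partners stand at C7-N6 with a bond order of 2.15 and C5-C3 with a bond order of 2.53. C7-C5 has covered 20% of the way to its product bond order, and S9-C3 has covered 15% of the way to its product bond order. On average the two forming bonds stand at 17% of their change in bond order, and the calculation assigns a synchronicity of 0.88 at the transition state. As for the place of the saddle point along the path, the blind forecast that the transition state would be early holds: the saddle point is early.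

The frontier orbitals of the two partners offer two pairings. The gap from the HOMO of partner A to the LUMO of partner B at B3LYP-D3(BJ)/def2-SVP, 4.6 eV, is larger than the gap from the HOMO of partner B to the LUMO of partner A at B3LYP-D3(BJ)/def2-SVP, 4.1 eV.

Energies come next. What follows is electronic energy at ωB97M-V/def2-TZVP on geometries from B3LYP-D3(BJ)/def2-SVP in the gas phase wherever nothing else is named, with each barrier counted from the complex of the two partners. Over the whole path the calculation gives a reaction energy in electronic energy between the minima at the two ends of the path at ωB97M-V/def2-TZVP//B3LYP-D3(BJ)/def2-SVP in the gas phase that comes to -78.8 kcal/mol. The cost of reaching the saddle point can be divided between the partners and their mutual attraction. The 11.8 kcal/mol of electronic energy to distort partner A, the 7.7 kcal/mol of electronic energy to distort partner B and the electronic interaction energy of -12.6 kcal/mol between them add up to the barrier of 6.9 kcal/mol in electronic energy above the separated molecules at B3LYP-D3(BJ)/def2-SVP in the gas phase. The step itself comes with a barrier of 20.1 kcal/mol in electronic energy above the complex of the two partners at ωB97M-V/def2-TZVP//B3LYP-D3(BJ)/def2-SVP in the gas phase. The blind forecast of 13.0 kcal/mol for the barrier in electronic energy above the complex of the two partners at ωB97M-V/def2-TZVP//B3LYP-D3(BJ)/def2-SVP in the gas phase came out 7.1 kcal/mol too low.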